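`Br[C:4]#[N+:5][O-:7].COC(=O)[C:2](NC(C)=O)=[CH2:3]`

Let us start on the board with what has to be made: two new bonds, C4-C3 and O7-C2, and none that is drawn as broken outright. Here is the whole reaction as drawn, with the reacting atoms labelled: `Br[C:4]#[N+:5][O-:7].COC(=O)[C:2](NC(C)=O)=[CH2:3]>>COC(=O)[C@@:2]1(NC(C)=O)[O:7][N:5]=[C:4](Br)[CH2:3]1`. As drawn, from left to right, this step is a 1,3-dipolar cycloaddition of a nitrile oxide to an alkene.

Take the left-hand partner, `Br[C:4]#[N+:5][O-:7]`. It is a short chain, with bromine on C4, then C4-N5 drawn as a triple bond, and O7 on N5. N5 carries the formal plus charge and O7 the formal minus charge. The other partner, `COC(=O)[C:2](NC(C)=O)=[CH2:3]`, has its double bond between C2 and C3. C3 is a bare methylene end, while C2 carries two groups, the ester group and a nitrogen bearing an acetyl group.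

Now we turn to the right-hand side, `COC(=O)[C@@:2]1(NC(C)=O)[O:7][N:5]=[C:4](Br)[CH2:3]1`. The product as drawn holds a ring of five atoms. We walk round it from O7 through N5, C4, C3 and C2, and back to O7. Bromine stays on C4, and both groups stay on C2. C3-C2 drops to a single bond. C4-N5 is drawn as a double bond here, and both formal charges are gone. C4-C3 closes one side of the ring, and O7-C2 closes the other.

We fix our terms for the walk along the path. The charges are IAO charges and the bond orders are of Wiberg's kind, in the IAO basis. Barriers are counted from the complex of the two partners; unless something else is named they are given in electronic energy, in the gas phase, at B3LYP-D3(BJ)/def2-SVP.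

Where on the path does the transition state lie? The transition state comes at 18% of the stretch of the path in which the bonds change, and judged by how far the bond changes have come, the transition state is early.

We put our finger on C4-C3 and O7-C2 at that spot. 18% into the stretch of the path in which the bonds change, the electronic energy at B3LYP-D3(BJ)/def2-SVP in the gas phase stands at 8.2 kcal/mol above the complex of the two partners; C4-C3 is 2.23 Å long (bond order 0.26), O7-C2 is 2.65 Å long (0.10).

How high is the barrier? The calculation finds an 8.2 kcal/mol barrier in electronic energy above the complex of the two partners at B3LYP-D3(BJ)/def2-SVP in the gas phase. Right beside it stands a 12.4 kcal/mol barrier in electronic energy above the complex of the two partners at ωB97M-V/def2-TZVP//B3LYP-D3(BJ)/def2-SVP in the gas phase.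

Do the two new bonds change together or one after the other? Along the path O7-C2 lags behind C4-C3. And at what points of the stretch does each of them reach its midway mark? C4-C3 is half changed at 31% of the stretch of the path in which the bonds change, and O7-C2 is half changed at 68% of that stretch. The path has a single stage.

Let us carry on along the path and keep our eyes on the same pair, C4-C3 and O7-C2. 49% into the stretch of the path in which the bonds change, the electronic energy at B3LYP-D3(BJ)/def2-SVP in the gas phase stands at 7.3 kcal/mol below the complex of the two partners; C4-C3 is 1.69 Å long (bond order 0.83), O7-C2 is 2.39 Å long (0.30). At 49% of that stretch the path is not yet at its end: the energy there lies 31.1 kcal/mol above the minimum at the product end of the path. The calculation gives a -38.4 kcal/mol reaction energy in electronic energy between the minima at the two ends of the path at B3LYP-D3(BJ)/def2-SVP in the gas phase. For steps of this kind the more reliable ωB97M-V/def2-TZVP puts the reaction energy about 10 kcal/mol lower than B3LYP-D3(BJ)/def2-SVP does, which would make it about -48 kcal/mol for this step.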